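The two starting molecules are `C[C:4](=[CH2:3])[CH:9]=[O:2]` and `C1C[CH:8]=[CH:5]1`. In the enal, C4 carries a methyl group, the terminal methylene carbon C3 and the aldehyde carbon C9, and C9 is doubly bonded to the oxygen O2. The chain of four reacting atoms therefore runs C3, C4, C9, O2. The other molecule is a ring of four carbon atoms in which C5 and C8 share the double bond and each is also joined to one of the two saturated methylene carbons. Neither C5 nor C8 bears any substituent besides its ring neighbour and one hydrogen.

The full change is written `C[C:4](=[CH2:3])[CH:9]=[O:2].C1C[CH:8]=[CH:5]1>>C[C:4]1=[CH:9][O:2][C@@H:8]2CC[C@@H:5]2[CH2:3]1`. The bond C3-C5 forms and the bond O2-C8 forms, which closes a new ring that contains the oxygen and is fused to the four-membered ring along C5-C8. C3-C4 drops to a single bond, C9-O2 drops to a single bond, C5-C8 drops to a single bond, and C4-C9 rises to a double bond. At the transition state the reacting atoms make up a ring of six atoms.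

These bond changes are shared by both paths, which differ only in whether the approach is exo or endo. The exo path gives `CC1=CO[C@@H]2CC[C@@H]2C1` and the endo path gives `CC1=CO[C@H]2CC[C@H]2C1`. These products are mirror images, and the hand drawn is arbitrary, since each path gives both.

From the structures alone, any preference would have to come from how the two saturated ring carbons are placed relative to the four-atom chain. The forecaster reasoned that the methyl group would not tell the two approaches apart. It reasoned that the endo approach would bring the small ring into a mildly helpful contact with the developing pi system. The forecaster thought that the exo approach would give up this contact for only a small relief of repulsion. The forecaster expected that the endo path would have the lower barrier.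

For the energies a convention is needed: unless something else is named, an energy here is an electronic energy at ωB97M-V/def2-TZVP on geometries from B3LYP-D3(BJ)/def2-SVP in the gas phase, and a barrier is counted from the separated molecules. On the two barriers, the blind forecast that the endo path would have the lower barrier does not hold: the barrier in electronic energy above the separated molecules at ωB97M-V/def2-TZVP//B3LYP-D3(BJ)/def2-SVP in the gas phase on the exo path, 24.2 kcal/mol, and that on the endo path, 23.5 kcal/mol, are about the same.

The gap itself can be stated directly: the barrier in electronic energy above the separated molecules at ωB97M-V/def2-TZVP//B3LYP-D3(BJ)/def2-SVP in the gas phase of the endo path and that of the exo path lie 0.7 kcal/mol apart, which counts as about the same. As for the choice at the fork, the endo path and the exo path lie too close to name a winner. At the level of the geometries, the barrier in electronic energy above the separated molecules at B3LYP-D3(BJ)/def2-SVP in the gas phase on the exo path, 17.3 kcal/mol, and that on the endo path, 16.9 kcal/mol, are about the same.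

The products come next. The exo path has a reaction energy of -33.9 kcal/mol in electronic energy between the separate, relaxed molecules of the two sides at ωB97M-V/def2-TZVP//B3LYP-D3(BJ)/def2-SVP in the gas phase on the exo path, and in the comparison of both sides the reaction energy in electronic energy between the separate, relaxed molecules of the two sides at ωB97M-V/def2-TZVP//B3LYP-D3(BJ)/def2-SVP in the gas phase on the exo path, -33.9 kcal/mol, and that on the endo path, -33.9 kcal/mol, are about the same.

What remains is the make-up of the two saddle points. For this, the charges are IAO charges and the bond orders are of Wiberg's kind, in the IAO basis, at B3LYP-D3(BJ)/def2-SVP. On the position along the path, the transition state is early in both paths. The two new bonds can be asked about one path at a time. In the calculation, at the exo transition state, O2-C8 is less advanced than C3-C5. Likewise, at the endo transition state, O2-C8 is less advanced than C3-C5. Set side by side in bond progress and in the charges on the four atoms that join, the two paths are about the same in the share of its change in bond order that C3-C5 has made, the share of its change in bond order that O2-C8 has made, the charge on C3, the charge on O2, the charge on C5 and the charge on C8, all at the transition state.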